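How high is the barrier of this step, and how far does the number differ from one level to another?

Start with the ring in which the bonds change: in `Br[C:2]([CH:1]=[CH2:3])=[CH2:9].O=[N+]([O-])[C:6]#[C:7]C(F)(F)F>>O=[N+]([O-])[C:6]1=[C:7](C(F)(F)F)[CH2:3][CH:1]=[C:2](Br)[CH2:9]1`, the reacting atoms at the saddle point form a ring of six atoms, C3, C1, C2, C9, C6 and C7. As drawn, from left to right, this step is a Diels-Alder reaction with an alkyne as the dienophile.

Read the two partners atom by atom. In `Br[C:2]([CH:1]=[CH2:3])=[CH2:9]`, C2 carries the bromine and is double-bonded to C9, and C1 is double-bonded to C3. In `O=[N+]([O-])[C:6]#[C:7]C(F)(F)F`, C6 carries the nitro group, C7 carries the trifluoromethyl group, and a triple bond joins them. Two bonds form, C3-C7 and C9-C6. C1-C2 rises to a double bond, and C3-C1 and C2-C9 each drop to a single bond. C7-C6 is triple in the alkyne and double in the product as drawn.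

The saddle point and the minima on both sides were optimised at B3LYP-D3(BJ)/def2-SVP, and every other level is a single point on those geometries. So two questions are open. How high is the barrier at each level? And how large is the shift of each level against the geometry's own?

Energies are given in electronic energy at B3LYP-D3(BJ)/def2-SVP in the gas phase and a barrier is counted from the separated molecules, unless something else is named. On that footing, the calculation gives a 4.5 kcal/mol barrier above the separated molecules, in electronic energy at B3LYP-D3(BJ)/def2-SVP in the gas phase. Changing the basis set comes next, and on those same geometries the calculation yields a 3.7 kcal/mol barrier above the separated molecules, in electronic energy at B3LYP-D3(BJ)/6-31G(d)//B3LYP-D3(BJ)/def2-SVP in the gas phase. Then we change the functional and the basis set, and on the same geometries the next level yields a 6.2 kcal/mol barrier above the separated molecules, in electronic energy at PBE0-D3(BJ)/def2-TZVP//B3LYP-D3(BJ)/def2-SVP in the gas phase. One more level remains, and on the same geometries it brings a 9.9 kcal/mol barrier above the separated molecules, in electronic energy at ωB97M-V/def2-TZVP//B3LYP-D3(BJ)/def2-SVP in the gas phase.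

Now look at the two ends of the step. The geometry's own level has a reaction energy of -87.0 kcal/mol between the separate, relaxed molecules of the two sides, in electronic energy at B3LYP-D3(BJ)/def2-SVP in the gas phase. The change of basis set brings a reaction energy of -86.4 kcal/mol between the separate, relaxed molecules of the two sides, in electronic energy at B3LYP-D3(BJ)/6-31G(d)//B3LYP-D3(BJ)/def2-SVP in the gas phase. The next level, on the same geometries, has a reaction energy of -89.1 kcal/mol between the separate, relaxed molecules of the two sides, in electronic energy at PBE0-D3(BJ)/def2-TZVP//B3LYP-D3(BJ)/def2-SVP in the gas phase. The remaining level has a reaction energy of -85.9 kcal/mol between the separate, relaxed molecules of the two sides, in electronic energy at ωB97M-V/def2-TZVP//B3LYP-D3(BJ)/def2-SVP in the gas phase.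

Back to the barrier, then, and to the second question, taking the levels in the same order. Begin with the change of basis set: with B3LYP-D3(BJ)/def2-SVP as the reference, B3LYP-D3(BJ)/6-31G(d)//B3LYP-D3(BJ)/def2-SVP moves the barrier, counted from the separated molecules, by no more than 0.8 kcal/mol, in electronic energy in the gas phase: the two values count as about the same. For the next level, with B3LYP-D3(BJ)/def2-SVP as the reference, PBE0-D3(BJ)/def2-TZVP//B3LYP-D3(BJ)/def2-SVP gives a barrier, counted from the separated molecules, that is 1.7 kcal/mol higher, in electronic energy in the gas phase. And for the remaining level, with B3LYP-D3(BJ)/def2-SVP as the reference, ωB97M-V/def2-TZVP//B3LYP-D3(BJ)/def2-SVP gives a barrier, counted from the separated molecules, that is 5.4 kcal/mol higher, in electronic energy in the gas phase.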